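`C[N+:7](C)([O-:2])[CH2:5][CH2:8]CC#N`

Nitrogen N7 carries the formal positive charge, with two methyl groups, the formally negative oxygen O2 and the methylene carbon C5 on it; next to C5 stands C8, a methylene with H8 among its hydrogens, and C8 also bears a further methylene capped by the cyano group: `C[N+:7](C)([O-:2])[CH2:5][CH2:8]CC#N>>C[N:7](C)[OH:2].N#CC[CH:8]=[CH2:5]`. As drawn, from left to right, this step is a Cope elimination. The reactant is an amine oxide, and O2, N7, C5, C8 and H8 are the reacting atoms, joined in one chain. Three bonds are drawn to change: H8-O2 forms, H8-C8 breaks and C5-N7 breaks. C8-C5 rises to a double bond. The products are a neutral hydroxylamine, with O2 now bearing the former H8, and a terminal alkene, with C5 as its methylene end and C8 now bearing one hydrogen. The geometries come from B3LYP-D3(BJ)/def2-SVP; the barriers, electronic energies in the gas phase, count from the reactant at its lowest located minimum. This step's barrier reads 18.3 kcal/mol at B3LYP/def2-SVP and 17.8 kcal/mol at B3LYP-D3(BJ)/def2-SVP, a move by -0.5 kcal/mol. Computed alike, 81 steps of its class show a median move of +0.7 kcal/mol; between -0.2 kcal/mol and +1.6 kcal/mol fall eight of ten moves: this step lies under the lower end of that span. The steps scatter around the class's median move, +0.7 kcal/mol, by more than its size, so mind the allowance first; take the barrier at B3LYP/def2-SVP of a next step computed alike and add the median of its class; the barrier at B3LYP-D3(BJ)/def2-SVP should lie within 0.9 kcal/mol of that: in eight of ten cases or more a counted step stayed within the allowance. Taken as it is, this step's barrier at B3LYP/def2-SVP misses the one at B3LYP-D3(BJ)/def2-SVP by 0.5 kcal/mol; once the median is added the distance is 1.2 kcal/mol (the sum: 19.0 kcal/mol): outside the allowance; here the barrier at B3LYP/def2-SVP taken as it is lies nearer than the sum. The 81 steps counted include this step. This step's barrier is better taken from ωB97M-V/def2-TZVP, which on the same geometries gives 25.6 kcal/mol.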